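In `CC[C:5]1=[CH:8][CH2:3][N:6]=[N:1][C@@H:4]1C>>CC/[C:5]([CH:8]=[CH2:3])=[CH:4]\C.[N:6]#[N:1]` a methyl group and a hydrogen sit on the stereogenic carbon C4, which is bonded to N1, and the neighbouring ring carbon C5 bears an ethyl group. C3, bonded to N6, is a methylene carbon with no further group, and C8, between C3 and C5, carries one hydrogen. The reactant is a six-membered ring with one nitrogen-nitrogen double bond and one carbon-carbon double bond. In the reaction C3-N6 and C4-N1 break, and the two nitrogen atoms leave as a molecule of dinitrogen, in which N1-N6 rises to a triple bond. The ring opens to an open-chain diene: C3-C8 and C5-C4 each rise to a double bond, and C8-C5 drops to a single bond. C3 is left as a terminal methylene, and C4 as a double-bonded carbon with a methyl group and one hydrogen. The numbers of 42 reactions of our own computing, each, as drawn, a retro-Diels-Alder loss of dinitrogen from a 3,6-dihydropyridazine to a diene, stand together on a card (a summary in numbers, counted over reactions of one class) of this reaction's class; they all start from a 3,6-dihydropyridazine with groups beside nitrogen and on the double bond; of each the card counts the path that forms the new stereogenic double bond in the (E) form. Energies are electronic energies at ωB97M-V/def2-TZVP//B3LYP-D3(BJ)/def2-SVP in the gas phase; a barrier counts from the minimum at the reactant end of the path. The card's barriers have a median of 12.5 kcal/mol; eight of ten lie between 9.9 kcal/mol and 16.7 kcal/mol. On its own members, one left out at a time, the card's estimate errs by 2.3 kcal/mol on the mean and stays within two kcal/mol for 45% of them. The card's estimate for this reaction, made without it, comes to 12.6 kcal/mol. The calculation on this reaction itself puts the barrier at 11.8 kcal/mol. Against the card's middle eight tenths this barrier lies inside the span. The estimate stands 0.8 kcal/mol too high, which is smaller than the 2.3 kcal/mol that the card errs by on the mean. Of the two breaking bonds the card counts, in each reaction, the shorter and the longer; at the saddle point, for the shorter breaking bond (C3-N6 here) eight of ten of the card's reactions have 1.66 Å to 1.85 Å, the card estimates 1.76 Å, and the calculation gives 1.81 Å; for the longer breaking bond (C4-N1 here) eight of ten of the card's reactions have 1.85 Å to 1.96 Å, the card estimates 1.89 Å, and the calculation gives 1.85 Å.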